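`N[C:2]([N:9]=[CH2:3])=[C:6](N)N`

What barrier does the calculation give for closing this open-chain azadiene to a four-membered ring, and what allowance does a next step of the same kind need? One amino group sits on C2, next to the imine nitrogen N9, and two amino groups sit on C6, while C3 at the other end is a methylene group with no substituent. The reaction as drawn is `N[C:2]([N:9]=[CH2:3])=[C:6](N)N>>N[C:2]1=[N:9][CH2:3][C:6]1(N)N`. The steps classed with this one are steps that start from one molecule, taken from a public data set and computed anew; they share one pattern of bonds with it: a carbon-carbon bond forms, a carbon-nitrogen single bond becomes a double bond, a carbon-carbon double bond becomes a single bond and a carbon-nitrogen double bond becomes a single bond. The sorting looks at the changing bonds and at which of them share an atom, at nothing beyond in the molecule; the members hold up to 10 non-hydrogen atoms. The reactant is a neutral open chain, with C3 double-bonded to N9, N9 singly bonded to C2, and C2 double-bonded to C6; neither N9 nor C6 carries a hydrogen. The two ends of this chain, C3 and C6, are the atoms that must bond to each other, and C6-C3 is the new bond that forms. Along the chain, C2-C6 drops to a single bond, C2-N9 rises to a double bond, and C3-N9 drops to a single bond. At the saddle point the reacting atoms form a ring of four atoms. The product holds a four-membered ring of C2, N9, C3 and C6: C2 now bears its amino group and the ring double bond to N9, C3 is a ring methylene, and C6 is a saturated carbon bearing two amino groups. Counted from the minimum at the reactant end of the path: electronic energies, gas phase, geometries from B3LYP-D3(BJ)/def2-SVP throughout. From M06-2X/def2-TZVP to ωB97M-V/def2-TZVP this step's barrier goes from 33.6 kcal/mol to 31.8 kcal/mol: by -1.8 kcal/mol. For that change the class's median is -2.1 kcal/mol over 289 steps computed alike; eight of ten lie between -2.8 kcal/mol and -1.5 kcal/mol; this step lies inside that span. The barrier at M06-2X/def2-TZVP with the class's median added came within 0.7 kcal/mol of the barrier at ωB97M-V/def2-TZVP in eight of ten or more of these steps: allow for as much on a next step of the class. This step's own barriers, 33.6 kcal/mol at M06-2X/def2-TZVP and 31.8 kcal/mol at ωB97M-V/def2-TZVP, differ by 1.8 kcal/mol; with the median added the sum reads 31.5 kcal/mol and misses by 0.3 kcal/mol: within the allowance. This step is itself among the 289 steps counted.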